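`COC(=O)[c:1]1[n:9][n:6][n:3](-c2ccccc2F)[n:4]1`

Two bonds have to break on our board, C1-N9 and N3-N6, and both lie in the one ring. No bond is drawn between atoms that start apart. We write the step out in full: `COC(=O)[c:1]1[n:9][n:6][n:3](-c2ccccc2F)[n:4]1>>COC(=O)[C:1]#[N+:4][N-:3]c1ccccc1F.[N:9]#[N:6]`. As drawn, from left to right, this step is a loss of dinitrogen from a 2,5-disubstituted tetrazole to a nitrile imine.

Let us read the left side. The reactant has a ring of five atoms, four nitrogens and one carbon. Going round it, C1 is bonded to N9, N9 to N6, N6 to N3, N3 to N4, and N4 back to C1. The methyl ester group stands on C1, and the fluorophenyl ring stands on N3. N6 and N9 are neighbours in the ring, and they are the two atoms that leave.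

Now the right side. N9 and N6 appear as a molecule of dinitrogen, joined by a triple bond. What stays is an open chain in which C1 is triply bonded to N4 and N4 is bonded to N3, with a positive charge drawn on N4 and a negative charge on N3. The fluorophenyl ring stays on N3 and the ester group on C1.

We fix our terms now. Energies are given in electronic energy at B3LYP-D3(BJ)/def2-SVP in the gas phase, unless something else is named, and a barrier is counted from the minimum at the reactant end of the path. By bond order is meant the Wiberg bond order in the IAO basis.

We walk the path one point at a time. Take C1-N9 and N3-N6 as the two bonds to watch: 2% into the stretch of the path in which the bonds change, the electronic energy at B3LYP-D3(BJ)/def2-SVP in the gas phase stands at 9.4 kcal/mol above the minimum at the reactant end of the path; C1-N9 is 1.37 Å long (bond order 1.28), N3-N6 is 1.46 Å long (1.11).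

Where on the way does the transition state lie? The transition state comes at 70% of the stretch of the path in which the bonds change. Judged by how far the bond changes have come at the transition state, 72% on average (under 40% early, over 60% late), the transition state is late; the per cent of the stretch says where it lies on the way, which is another measure. We look again at C1-N9 and N3-N6: 70% into the stretch of the path in which the bonds change, the electronic energy at B3LYP-D3(BJ)/def2-SVP in the gas phase stands at 32.8 kcal/mol above the minimum at the reactant end of the path; C1-N9 is 1.78 Å long (bond order 0.50), N3-N6 is 2.35 Å long (0.21). How high is that point? The step has a barrier in electronic energy above the minimum at the reactant end of the path at B3LYP-D3(BJ)/def2-SVP in the gas phase that comes to 32.8 kcal/mol. Beside it we set a barrier in electronic energy above the minimum at the reactant end of the path at ωB97M-V/def2-TZVP//B3LYP-D3(BJ)/def2-SVP in the gas phase that comes to 42.5 kcal/mol. The path runs in two stages through a single transition state, with no minimum between them.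

Do N3-N6 and C1-N9 change together or one after the other? Along the path C1-N9 lags behind N3-N6. N3-N6 is half changed at 24% of the stretch of the path in which the bonds change, and C1-N9 is half changed at 65% of that stretch.

We read C1-N9 and N3-N6 a third time: 98% into the stretch of the path in which the bonds change, the electronic energy at B3LYP-D3(BJ)/def2-SVP in the gas phase stands at 22.5 kcal/mol above the minimum at the reactant end of the path; C1-N9 is 2.36 Å long (bond order 0.08), N3-N6 is 2.53 Å long (0.06). At 98% of that stretch the path is not yet at its end: the energy there lies 10.8 kcal/mol above the minimum at the product end of the path. The calculation closes on a reaction energy in electronic energy between the minima at the two ends of the path at B3LYP-D3(BJ)/def2-SVP in the gas phase that comes to 11.7 kcal/mol.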